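The bonds to look for in `C[Si](C)(C)/[C:7](=[CH:3]/[CH-:2][N+:10](C)=[CH2:1])[CH3:6]>>C[Si](C)(C)[C:7](/[CH:3]=[CH:2]\[N:10](C)[CH3:1])=[CH2:6]` are H6-C1 and H6-C6.

As drawn, from left to right, this step is a [1,6] shift of hydrogen from a methyl group, cis to the dipole on the far carbon of the vinyl group, to the methylene end of a vinyl azomethine ylide, giving an N-methyl-1-aminodiene.

Which of them is new? On the product side H6-C1 stands as a new bond and H6-C6 is gone: H6 passes from C6 to C1.

What is the molecule on the left? It is a neutral species with two formal charges, the positive one on N10 and the negative one on C2. N10 holds a methyl group, a double bond to the methylene carbon C1 and a single bond to C2. C2 carries one hydrogen and is joined to C3, and C3 is doubly bonded to C7. C7 bears a trimethylsilyl group and the methyl carbon C6, which holds H6.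

What is the molecule on the right? It has no formal charges. N10 has three single bonds, to C2 and to two methyl groups, one of them built on C1. C6 is a methylene end, doubly bonded to C7, and C7 bears the trimethylsilyl group.

What happens along the chain from C6 to C1? C6-C7 rises to a double bond, C7-C3 drops to a single bond, C3-C2 rises to a double bond, and N10-C1 drops to a single bond.

Each reaction energy is taken between the reactant and the product, each at its lowest located minimum; one set of geometries, optimised at B3LYP-D3(BJ)/def2-SVP, serves both levels; electronic energies in the gas phase are used throughout.

For this step the calculation gives a reaction energy of -20.7 kcal/mol at M06-2X/def2-TZVP and of -23.3 kcal/mol at ωB97M-V/def2-TZVP: the reaction energy shifts by -2.6 kcal/mol.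

Over 127 counted steps of this class, the median shift is -1.7 kcal/mol, with eight of ten between -2.6 kcal/mol and -1.0 kcal/mol; this step, one of those counted, lies at the lower end of that span.

Given a further step of the class, its reaction energy at M06-2X/def2-TZVP less 1.7 kcal/mol stands for the one at ωB97M-V/def2-TZVP, allowing 0.9 kcal/mol, as far as that span reaches from the median; that margin is on the change of level alone; in this class the margin exceeds half of the median shift (0.9 kcal/mol against 1.7 kcal/mol): eight of ten counted steps shift the same way, by anything from -2.6 kcal/mol to -1.0 kcal/mol, so the rule gives the direction rather than the size.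

For this step the rule yields -20.7 kcal/mol less 1.7 kcal/mol, that is -22.4 kcal/mol; the value computed at ωB97M-V/def2-TZVP is -23.3 kcal/mol, 0.9 kcal/mol away, inside the margin; without the median shift the two values lie 2.6 kcal/mol apart.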